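`CC(=O)[C:8]#[N+:7][O-:9].CS[C:5]#[C:1]C`

Look with me at the ring in which the bonds change: at the saddle point the reacting atoms C8, N7, O9, C1 and C5 form a ring of five atoms. Where do these atoms come from? Three of them, C8, N7 and O9, lie in a row in `CC(=O)[C:8]#[N+:7][O-:9]`, where C8 also carries the acetyl group. The other two, C5 and C1, are the triple-bonded carbons of `CS[C:5]#[C:1]C`; C5 bears the methylthio group and C1 a methyl group. Two bonds form: C8-C5 closes at the carbon end of the three-atom unit, and O9-C1 closes at its oxygen end. The result is `CS[c:5]1[c:8](C(C)=O)[n:7][o:9][c:1]1C`, and you can read off its drawing that the acetyl and the methylthio groups stand on neighbouring ring carbons.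

So much for the drawing. How high is the barrier of this step, and how much does the answer depend on the level at which you ask? You need a convention before any energy appears: barriers are counted from the separated molecules; unless something else is named they are given in electronic energy, in the gas phase, at B3LYP-D3(BJ)/def2-SVP. The saddle point and the minima on both sides were optimised there, and every other level is a single point on those geometries.

Start at the geometry's own level, where the calculation finds a barrier of 9.7 kcal/mol in electronic energy above the separated molecules at B3LYP-D3(BJ)/def2-SVP in the gas phase. The product side lies at a -84.0 kcal/mol reaction energy in electronic energy between the separate, relaxed molecules of the two sides at B3LYP-D3(BJ)/def2-SVP in the gas phase.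

What does the dispersion term contribute? Leave it out and you get a barrier of 16.7 kcal/mol in electronic energy above the separated molecules at B3LYP/def2-SVP//B3LYP-D3(BJ)/def2-SVP in the gas phase. Put as a difference, at B3LYP-D3(BJ)/def2-SVP, in electronic energy, the D3(BJ) dispersion term lowers the barrier, counted from the separated molecules, by 7.0 kcal/mol.

Now keep the dispersion term and change the basis set. You then read a barrier of 12.0 kcal/mol in electronic energy above the separated molecules at B3LYP-D3(BJ)/def2-TZVP//B3LYP-D3(BJ)/def2-SVP in the gas phase. Against the geometry's own level, in electronic energy in the gas phase, the change from B3LYP-D3(BJ)/def2-SVP to B3LYP-D3(BJ)/def2-TZVP//B3LYP-D3(BJ)/def2-SVP raises the barrier, counted from the separated molecules, by 2.3 kcal/mol.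

Next come two levels that share another functional. With the triple-zeta set just used, in electronic energy in the gas phase, the change from B3LYP-D3(BJ)/def2-SVP to M06-2X/def2-TZVP//B3LYP-D3(BJ)/def2-SVP raises the barrier, counted from the separated molecules, by 6.9 kcal/mol. With the other basis set the single points yield a barrier of 14.6 kcal/mol in electronic energy above the separated molecules at M06-2X/6-311+G(d,p)//B3LYP-D3(BJ)/def2-SVP in the gas phase. Here in electronic energy in the gas phase, the change from B3LYP-D3(BJ)/def2-SVP to M06-2X/6-311+G(d,p)//B3LYP-D3(BJ)/def2-SVP raises the barrier, counted from the separated molecules, by 5.0 kcal/mol.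

One level remains, and for it in electronic energy in the gas phase, the change from B3LYP-D3(BJ)/def2-SVP to ωB97X-D/6-311+G(d,p)//B3LYP-D3(BJ)/def2-SVP raises the barrier, counted from the separated molecules, by 5.8 kcal/mol. And the reaction energy there? It comes out as a -85.3 kcal/mol reaction energy in electronic energy between the separate, relaxed molecules of the two sides at ωB97X-D/6-311+G(d,p)//B3LYP-D3(BJ)/def2-SVP in the gas phase.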